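How much does the barrier of this step depend on the level of theory?

Let us start from the structures, with the step as drawn: `C/[CH:4]=[N:6]/O.N#[C:5][O:7]N>>C[CH:4]([N:6](O)[C:5]#N)[O:7]N`. On the left, C4 carries a methyl group and a hydrogen and is joined by a double bond to N6, and N6 carries a hydroxyl group. In the partner, C5 is the carbon of a cyano group, it is bonded to O7, and O7 carries an amino group. On the right, the cyano group sits on N6, and O7, still with its amino group, sits on C4. So N6-C5 forms, C4-O7 forms, O7-C5 breaks and C4-N6 drops to a single bond. At the saddle point the reacting atoms C4, N6, C5 and O7 form a ring of four atoms.

That saddle point was located at B3LYP-D3(BJ)/def2-SVP, and the minima on both sides were optimised there too; the other levels are single points on those geometries. Two questions are open now. What does going from that level to M06-2X/def2-TZVP do to the barrier, and what does going to ωB97M-V/def2-TZVP do to it? And how high is the barrier at each of the three levels?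

For what comes next, the level is B3LYP-D3(BJ)/def2-SVP in the gas phase and the energies are given in electronic energy, unless something else is named; a barrier is counted from the separated molecules. Take the shifts one level at a time. In electronic energy in the gas phase, the change from B3LYP-D3(BJ)/def2-SVP to M06-2X/def2-TZVP//B3LYP-D3(BJ)/def2-SVP raises the barrier, counted from the separated molecules, by 9.5 kcal/mol. For the second single-point level, in electronic energy in the gas phase, the change from B3LYP-D3(BJ)/def2-SVP to ωB97M-V/def2-TZVP//B3LYP-D3(BJ)/def2-SVP raises the barrier, counted from the separated molecules, by 7.4 kcal/mol.

Now the barriers themselves, with the geometry's own level at the head and the other two in the same order. On the geometries optimised at B3LYP-D3(BJ)/def2-SVP, the saddle point's and those of the minima on both sides, the barrier in electronic energy above the separated molecules in the gas phase comes to 40.5 kcal/mol at B3LYP-D3(BJ)/def2-SVP, 50.1 kcal/mol at M06-2X/def2-TZVP and 47.9 kcal/mol at ωB97M-V/def2-TZVP.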